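In `CC(=O)Oc1cccc([C:3]#[N+:9][S-:6])c1.Cl[C:8]#[CH:1]>>CC(=O)Oc1cccc(-[c:3]2[n:9][s:6][c:8](Cl)[cH:1]2)c1`, an aryl ring stands on C3, a chlorine atom on C8 and a hydrogen atom on C1, while N9 and S6 bear no substituent. The step drawn here, read from left to right, is a 1,3-dipolar cycloaddition of a nitrile sulfide to an alkyne. The nitrile sulfide `CC(=O)Oc1cccc([C:3]#[N+:9][S-:6])c1` is a benzene ring with two substituents: the chain of C3, N9 and S6, and an acetoxy group joined to the ring through its oxygen. The ring carbon that carries C3 and the ring carbon that carries the acetoxy oxygen are separated by one ring carbon bearing hydrogen, a meta arrangement. C3 is joined to N9 by a triple bond. N9 carries a formal positive charge, and S6, bonded to N9, carries a formal negative charge. The partner `[CH:1]#[C:8]Cl` is chloroacetylene, a terminal alkyne in which a triple bond joins C8 and C1.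

Two new bonds form, and each joins one molecule to the other. C3-C1 links the carbon bearing the aryl ring to the alkyne carbon bearing hydrogen. S6-C8 links the sulfur to the alkyne carbon bearing chlorine. No bond breaks in the drawing. C3-N9 and C1-C8 are each drawn as a triple bond in the reactants and as a ring bond in the product, and the nitrogen-sulfur bond stays in place. The product `CC(=O)Oc1cccc(-[c:3]2[cH:1][c:8](Cl)[s:6][n:9]2)c1` holds a five-membered ring of three carbons, one nitrogen and one sulfur. Read around that ring, the atoms run C3, N9, S6, C8, C1 and back to C3. The aryl-bearing C3 thus stands next to N9, the chlorine-bearing C8 stands next to S6, and C1, with its hydrogen, lies between C3 and C8. The chlorine atom stays on C8, the acetoxy group stays on the benzene ring, and the formal charges of the reactant are absent from the drawn product. Counted from the complex of the two partners, the energies are electronic, at B3LYP-D3(BJ)/def2-SVP in the gas phase; how far a bond has come is measured by the share made of its change in Wiberg bond order from end to end of the path. 15.7 kcal/mol is the barrier, -76.8 kcal/mol the reaction energy. The saddle point has C3-C1 at 2.31 Å (bond order 0.22) and S6-C8 at 2.77 Å (bond order 0.20). The 205 steps of its class, computed alike, have a median of 18% for how far the two forming bonds have come at the saddle point, and eight of ten lie between 16% and 20%; here it is 18% on the mean: this step lies inside that span. Halved at the median of their reaction energies, -75.4 kcal/mol, these steps show a median of 17% at the saddle points of the more downhill half and of 19% in the other half: in this class the bonds have come less far at the saddle points of the more downhill steps; this step is of the more downhill half. Three classes computed alike, in the order of their median reaction energies, each with that median and with the median of how far the bonds have come at its saddle points: this step's class, 205 steps: -75.4 kcal/mol, 18%; a 6 pi electrocyclic ring closure, 174 steps: -22.7 kcal/mol, 40%; a [1,7]-sigmatropic hydrogen shift, 67 steps: -3.7 kcal/mol, 49%. A next step of this step's class has 2 points to allow for around the class's median: eight of ten or more of its steps keep within that; less far the more downhill that next step is.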